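Two bonds have to break in the reaction `C[Si](C)(C)[C:5]1=[C:2](C)[C:9](=O)[C:4](=[O:8])[O:7]1>>C[Si](C)(C)[C:5]([C:2](C)=[C:9]=O)=[O:7].[C-:4]#[O+:8]`: O7-C4 and C4-C9. No bond has to form between atoms that start unbonded. O7-C4 and C4-C9 both end at C4, so C4 leaves the ring and takes its oxygen O8 with it.

What does the ring look like as drawn? The reactant `C[C:2]1=[C:5]([Si](C)(C)C)[O:7][C:4](=[O:8])[C:9]1=O` is a five-membered ring of C5, C2, C9, C4 and O7. C5 carries the trimethylsilyl group and is double-bonded to C2, which carries the methyl group. C9 is a ketone carbon with an oxygen outside the ring, C4 is double-bonded to O8, and O7 joins C4 to C5.

What becomes of C4 and O8? Cut from both ring neighbours, C4 has O8 as its one partner. C4-O8 rises to a triple bond, and the fragment is carbon monoxide, `[C-:4]#[O+:8]`, drawn with a formal negative charge on C4 and a formal positive charge on O8.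

What becomes of the other four ring atoms? They remain in one open chain, running from O7 through C5 and C2 to C9. O7-C5 rises to a double bond, and C5 is then a carbonyl carbon bearing the silyl group. C2-C5 drops to a single bond. C9-C2 rises to a double bond, and C9 then stands between two double bonds, one to C2 and one to its own oxygen. The product `C[C:2](=[C:9]=O)[C:5](=[O:7])[Si](C)(C)C` is a ketene at C9 and an acylsilane at C5, with the methyl group still on C2.

How high is the barrier to this fragmentation?

No structure was relaxed in a solvent: each number there rests on single points at the gas-phase geometries and is set against the gas phase; energies are electronic, at B3LYP-D3(BJ)/def2-SVP, the barrier counted from the minimum at the reactant end of the path; 0.5 kcal/mol or less counts as about the same. As computed, the fragmentation of the ring has a barrier of 34.9 kcal/mol in the gas phase.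

In the conductor-like model acetonitrile raises the barrier by 3.5 kcal/mol and toluene raises it by 1.9 kcal/mol. In SMD acetonitrile raises the barrier by 4.7 kcal/mol and toluene raises it by 2.9 kcal/mol. Between the conductor-like model and SMD the barrier differs most for acetonitrile: by 1.2 kcal/mol, SMD's being the higher.

By charge is meant the IAO charge. The labelled atoms are, as drawn, the ring atoms C5, C2, C9, C4 and O7 and the carbonyl oxygen O8 on C4; at them O7-C4 and C4-C9 break, O7-C5, C4-O8 and C9-C2 rise in bond order, and C2-C5 drops to a single bond. Signs aside, the labelled atoms bear about as much charge at the transition state as at the reactant end of the path. In every 100 steps computed alike whose labelled atoms bear about as much charge, signs aside, at the transition state, acetonitrile in the conductor-like model lowers the barrier in 48, raises it in 17 and leaves it about the same in 35: this step belongs to the 17 with the higher barrier; in SMD acetonitrile raises this step's barrier.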